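Student: I keep seeing one barrier quoted for this cycloaddition, but how much does that number depend on the level at which it is evaluated?

Tutor: Let us begin with the two molecules as drawn. The diene `Br/[CH:2]=[CH:5]/[CH:9]=[CH2:1]` is a chain of four carbon atoms, C1, C9, C5 and C2. C1 is a plain methylene end, and C2 at the other end bears the bromine atom. The partner `N#C/[CH:4]=[CH:3]\C#N` has one carbon-carbon double bond, C4-C3, and each of its two carbon atoms carries a cyano group. In the product `N#C[C@@H:4]1[CH2:1][CH:9]=[CH:5][C@@H:2](Br)[C@@H:3]1C#N` the chain ends are tied to the alkene carbons, so a ring of six carbon atoms is drawn. Two bonds form, C1-C4 and C2-C3. C1-C9 drops to a single bond, C5-C2 drops to a single bond, and C4-C3 drops to a single bond. C9-C5 rises to a double bond. The bromine on C2 therefore ends up next to the cyano group on C3.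

At the saddle point the reacting atoms form a ring of six atoms, and the approach is exo. A word on conventions before any energy: the level is B3LYP-D3(BJ)/def2-SVP in the gas phase and the energies are given in electronic energy, unless something else is named; a barrier is counted from the separated molecules. The saddle point and the minima on both sides were optimised there, and each of the other levels is a single point on those structures.

What is open, then? What does a change of basis set do to the barrier of this step, what does a change of the density functional do, and what happens when both are exchanged?

Take the shifts in that order. Keeping the name of the method and exchanging the basis set, set against B3LYP-D3(BJ)/def2-SVP, B3LYP-D3(BJ)/def2-TZVP//B3LYP-D3(BJ)/def2-SVP raises the barrier, counted from the separated molecules, by 3.1 kcal/mol, both in electronic energy in the gas phase. Keeping the basis set and exchanging the other part of the name, set against B3LYP-D3(BJ)/def2-SVP, ωB97X-D/def2-SVP//B3LYP-D3(BJ)/def2-SVP raises the barrier, counted from the separated molecules, by 4.5 kcal/mol, both in electronic energy in the gas phase. With both parts exchanged, set against B3LYP-D3(BJ)/def2-SVP, ωB97M-V/def2-TZVP//B3LYP-D3(BJ)/def2-SVP raises the barrier, counted from the separated molecules, by 6.0 kcal/mol, both in electronic energy in the gas phase.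

Now the barriers themselves, in the same order. The starting value is a barrier in electronic energy above the separated molecules at B3LYP-D3(BJ)/def2-SVP in the gas phase that comes to 12.5 kcal/mol. Next the calculation gives a barrier in electronic energy above the separated molecules at B3LYP-D3(BJ)/def2-TZVP//B3LYP-D3(BJ)/def2-SVP in the gas phase that comes to 15.6 kcal/mol. Then comes a barrier in electronic energy above the separated molecules at ωB97X-D/def2-SVP//B3LYP-D3(BJ)/def2-SVP in the gas phase that comes to 16.9 kcal/mol. The fourth entry for this saddle point is a barrier in electronic energy above the separated molecules at ωB97M-V/def2-TZVP//B3LYP-D3(BJ)/def2-SVP in the gas phase that comes to 18.5 kcal/mol.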